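`COC[C:1]1=[CH:5][C:4](=O)[C@H:3]1F`

A fluorine and a hydrogen on C3, a methoxymethyl group on C1 and a carbonyl oxygen on C4 are what the drawing places at the reacting atoms of `COC[C:1]1=[CH:5][C:4](=O)[C@H:3]1F>>COC/[C:1]([CH:5]=[C:4]=O)=[CH:3]\F`. The step drawn here, read from left to right, is an electrocyclic ring opening of a cyclobutenone to a vinylketene. The reactant is a ring of four carbons, read round as C1, C5, C4 and C3, with a ketone at C4 and a double bond between C1 and C5. C3 is its one stereocentre, drawn with a defined configuration. In the product the chain is open: C4-C3 breaks, and no bond forms between atoms that were apart in the reactant. C1-C3 rises to a double bond, C4-C5 rises to a double bond, and C5-C1 drops to a single bond. C4 now stands between C5 and its oxygen as the ketene carbon, with two double bonds. The new double bond C1-C3 is drawn with the fluorine on the same side as the methoxymethyl group. The geometries come from B3LYP-D3(BJ)/def2-SVP and stay the same at both levels; by reaction energy is meant the difference between the reactant and the product, each at its lowest located minimum; the comparison is of electronic energies in the gas phase. The reaction energy of this step is -5.4 kcal/mol at M06-2X/def2-TZVP, -2.7 kcal/mol at ωB97M-V/def2-TZVP; that is a shift of +2.7 kcal/mol. Over 919 counted steps of this class, the median shift is +2.5 kcal/mol and eight of ten fall between +2.0 kcal/mol and +3.1 kcal/mol; among those counted, this step lies inside that span. On a further step of the class, the estimate of the reaction energy at ωB97M-V/def2-TZVP is the value at M06-2X/def2-TZVP plus 2.5 kcal/mol, allowing 0.6 kcal/mol, as far as that span reaches from the median; the margin tells how well the one level can stand in for the other in this class, not how accurate either is. Applied to this step, the rule turns -5.4 kcal/mol into -2.9 kcal/mol (plus 2.5 kcal/mol); the value computed at ωB97M-V/def2-TZVP is -2.7 kcal/mol; the two values lie 0.2 kcal/mol apart, inside the margin.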